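Let us begin with what the forecaster could see: the drawn structures, the bonds that change and what was asked. It could see no number of the calculation. We put the same drawing on the board: `n1c2c(cn1Cc1n[n:5]([CH:8]C)c(c3ccccc31)=O)cc(c(c2)Cl)OCC1CC1.COC(=O)[CH:6]=[CH2:2]>>c1cccc2c1c([n:5]([C@@H:8]([CH2:2][CH:6]C(OC)=O)C)nc2Cn1nc2cc(Cl)c(cc2c1)OCC1CC1)=O`.

In kind, the step is an attack of a carbon radical on an alkene bearing an acceptor group.

In the substrate, C8 carries a methyl group and the ring nitrogen N5. In the methyl acrylate, C2 is the methylene end of the alkene and C6 bears the ester group. The new bond is C8-C2, and C2-C6 turns into a single bond. The product is drawn with its radical centre on C6.

What would someone make of this with no numbers at hand? The forecaster reasoned that the lone pair on N5 would give the radical at C8 some stabilization, and that the ring and its carbonyl would tie up part of that lone pair. It judged that the radical should remain fairly reactive. The forecaster concluded that the step should be clearly exothermic, and that such a step should have an early transition state with a long forming bond.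

The forecaster then turned to the height of the barrier. It assumed that dispersion would hold the two partners together at the zero of the count, and that some of those contacts would have to be given up at the saddle point. The forecaster reasoned that tightening the pair should also carry an entropic cost. It concluded that the electronic part and a thermal increment should make up the free energy barrier.

Now for the geometry. The optimised transition state has C8-C2 measuring 2.22 Å at the transition state. The guess of 2.30 Å for C8-C2 proved 0.08 Å too long. Beside it on the board we write a C8-C2 distance of 1.55 Å at the product end.

Two further bonds deserve three columns each, one for each picture. The alkene bond of the acrylate shows a C2-C6 length of 1.33 Å at the path's start, a C2-C6 distance of 1.36 Å at the saddle and a C2-C6 distance of 1.48 Å at the end of the path. The bond from C8 to the ring nitrogen shows C8-N5 measuring 1.37 Å at the reactant end, a C8-N5 distance of 1.39 Å in the transition structure and a C8-N5 distance of 1.47 Å at the product end of the path.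

Next we need energies, and we should fix what they mean. Both energies and geometries stem from a neural network potential named OrbMol v2. Gas-phase free energy (298 K, 1 atm, low modes after Grimme) is meant, counted from the complex of the two partners.

For the overall step we note a reaction energy of -12.8 kcal/mol from the first minimum to the last. The transition state itself stands at an 11.4 kcal/mol barrier. The blind guess of 10.0 kcal/mol for the barrier turned out 1.4 kcal/mol too low. The start is one located arrangement of the partners, in one conformer, which need not be the lowest. The potential was built to copy ωB97M-V in def2-TZVPD.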